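`C=[C:8]=[C:9]([C:7](=C)C)[NH2:5]`

Two groups sit on C9, a terminal carbon of the allene unit: an amino group, attached through N5, and an isopropenyl group, attached through C7, which bears a methylene and a methyl group. Next to it stands C8, the central carbon of the allene, which carries no substituent and is bonded, beyond C9, only to an unlabelled methylene end. The step, drawn with these labels, is `C=[C:8]=[C:9]([C:7](=C)C)[NH2:5]>>C=[C:8]([C-:9]=[NH2+:5])[C:7](=C)C`. The steps of its class are taken from two public data sets and computed anew: those in which the same pattern of bonds between the same elements forms, breaks and changes in order. Both sides hold the same atoms, and neither side, as drawn, holds a ring. Four bonds change among the four labelled atoms C7, C8, C9 and N5. The C7-C8 bond forms and the C9-C7 bond breaks, so the isopropenyl group is attached at C8 on the right-hand side of the arrow. The C9-N5 bond rises to a double bond, and the C9-C8 bond drops to a single bond. No bond to hydrogen is among the changes, and the two double bonds to the methylene ends are drawn alike on both sides. What is new in the product is the C7-C8 link, which stands between those two double bonds, so that C8 bears a methylene end, C7 and C9. C9 bears only C8 and N5 and carries a formal negative charge, while N5, with its two hydrogens, carries a formal positive charge; the reactant has no formal charges. At the saddle point three of the four labelled atoms form a ring, and a bond that changes lies outside it. Geometries from B3LYP-D3(BJ)/def2-SVP; on them electronic energies in the gas phase, barriers from the minimum at the reactant end of the path. At M06-2X/def2-TZVP this step's barrier is 58.4 kcal/mol, at ωB97M-V/def2-TZVP 59.1 kcal/mol: a move by +0.7 kcal/mol. Among the 116 steps of its class computed alike the median move is -0.3 kcal/mol; between -1.1 kcal/mol and +0.6 kcal/mol lie eight of ten: this step lies over the upper end of that span. The class's median move, -0.3 kcal/mol, is small: what counts on a next step of this class computed alike is the allowance: the barrier at M06-2X/def2-TZVP with the median added came within 0.9 kcal/mol of the barrier at ωB97M-V/def2-TZVP in eight of ten or more of these steps. For this step the sum is 58.1 kcal/mol and the barrier at ωB97M-V/def2-TZVP 59.1 kcal/mol: 1.0 kcal/mol apart, outside the allowance; taken as it is, the barrier at M06-2X/def2-TZVP misses that at ωB97M-V/def2-TZVP by 0.7 kcal/mol; this step is one of the 116 steps counted.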